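Which bonds have to be made and broken is read from the labelled reaction `CN(C)C(=O)[C@:1]12[CH:9]=[CH:7][C@H:2]([CH2:6][CH2:3]1)[C:8](C#N)=[C:11]2C#N>>CN(C)C(=O)[c:1]1[cH:9][cH:7][cH:2][c:8](C#N)[c:11]1C#N.[CH2:6]=[CH2:3]`. As drawn, from left to right, this step is a retro-Diels-Alder loss of an alkene from a bicyclooctadiene to an arene. Two bonds break, C1-C3 and C2-C6, and no bond forms between atoms that are apart in the reactant. The reactant is a bicycle with C1 and C2 as its bridgeheads, joined by three bridges of two carbons each: C9 and C7, drawn with a double bond; C11 and C8, also drawn with a double bond; and the saturated pair C3 and C6. C1 carries the dimethylamide group through its carbonyl carbon and bears no hydrogen, while C2 carries one hydrogen. C3 and C6 are methylene carbons, C3 bonded to C1 and C6 to C2. C8 and C11 each carry a cyano group; C11 is bonded to C1, and C8 to C2. C6-C3, drawn single in the reactant, rises to a double bond, and these two carbons leave as ethene. The six remaining ring carbons, C1, C9, C7, C2, C8 and C11, make up the six-membered ring of the arene. In that ring C1-C9, C1-C11, C7-C2 and C2-C8, drawn single in the reactant, gain double-bond character. C9-C7 and C8-C11, drawn double in the reactant, are ring bonds of the arene. On the arene the dimethylamide group at C1 stands next to the cyano group at C11, the other cyano group stands at C8, and C9, C7 and C2 each bear a hydrogen. Every structure stays as optimised in the gas phase; a solvent model changes the energy alone; the zero of every barrier is the reactant at its lowest located minimum; one level serves throughout, B3LYP-D3(BJ)/def2-SVP, and the energies are electronic. This step's barrier stands at 29.6 kcal/mol in the gas phase and at 29.1 kcal/mol in a conductor-like polarizable continuum model of acetonitrile, and the shift is -0.5 kcal/mol. In the class as counted, 158 steps, the median shift of the barrier is -0.7 kcal/mol; eight of ten lie between -1.2 kcal/mol and -0.1 kcal/mol; this step is one of the counted; it lies within that span. When a further step of the class is taken up, the estimate of the barrier in the conductor-like model of acetonitrile is the value in the gas phase less 0.7 kcal/mol; the margin that goes with the estimate is 0.6 kcal/mol, the span's greatest distance from the median; the margin speaks of the shift alone and leaves open whether the continuum model is right; at 0.6 kcal/mol the margin is over half of the median's 0.7 kcal/mol: the rule says which way the barrier shifts rather than how far. On the present step 29.6 kcal/mol less 0.7 kcal/mol comes out at 28.9 kcal/mol; the barrier computed in the conductor-like model of acetonitrile is 29.1 kcal/mol, and that leaves 0.2 kcal/mol, inside the margin; the barrier in the gas phase, left as it is, lies 0.5 kcal/mol from the value computed in the conductor-like model of acetonitrile.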